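Which bonds have to be made and broken between the named atoms of `CO[CH:7]=[CH2:9].C[CH2:5][CH2:3][OH:2]>>[O:2]=[CH2:3].CO[CH:7]([CH3:9])[CH2:5]C`?

The bonds that change in this step: a carbon-carbon bond forms, a carbon-hydrogen bond forms, a carbon-carbon bond breaks, a hydrogen-oxygen bond breaks, a carbon-oxygen single bond becomes a double bond and a carbon-carbon double bond becomes a single bond; the members of its class, steps that start from two molecules, drawn from a public data set and recomputed here, share this pattern. Of a structure only the changing bonds, and which of them have an atom in common, decide on membership; 10 non-hydrogen atoms is the largest member's size.

What are the two molecules? One, `[CH2:9]=[CH:7]OC`, is methyl vinyl ether. Its double bond joins C7 and C9; C7 bears the methoxy group and one hydrogen, and C9 is a terminal methylene. The other, `C[CH2:5][CH2:3][OH:2]`, is propanol with its hydroxyl group on the end carbon. O2 carries H2 and is bonded to the methylene C3, and C3 is bonded to the methylene C5, which bears the terminal methyl group.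

Which atoms change partners? O2-H2 breaks and H2-C9 forms, which moves the hydroxyl hydrogen onto the methylene end of the ether. C3-C5 breaks and C5-C7 forms, which moves C5 and its methyl group onto the oxygen-bearing carbon of the ether. C3-O2 rises to a double bond, and C7-C9 drops to a single bond. At the saddle point the reacting atoms form a ring of six atoms: O2, H2, C9, C7, C5 and C3.

What is new in the products? C3 and O2 make up `C=O`, formaldehyde. The other product, `C[CH2:5][CH:7]([CH3:9])OC`, is sec-butyl methyl ether, in which C7 bears an ethyl group, a methyl group and the methoxy group.

Measured from the separated molecules, the two barriers share one level, B3LYP-D3(BJ)/def2-SVP in the gas phase, which also gave geometries and harmonic frequencies; in this class two molecules meet at the saddle point. At absolute zero the vibrations still hold energy, the zero-point energy; its change up to the saddle point corrects the electronic barrier. For this step the calculation gives 72.2 kcal/mol in electronic energy and 70.1 kcal/mol with zero-point energy: its correction is -2.1 kcal/mol. In the 67 steps counted for this class the median correction is -2.2 kcal/mol, four in five from -3.3 kcal/mol to -1.3 kcal/mol; this step's correction lies inside that range. To estimate a further step of this class, take 2.2 kcal/mol off its electronic barrier and expect to be within 1.1 kcal/mol, as for at least four in five counted steps. 72.2 kcal/mol less 2.2 kcal/mol leaves 70.0 kcal/mol; computed: 70.1 kcal/mol; the gap, 0.1 kcal/mol, lies inside the margin. On the same geometries the more reliable ωB97M-V/def2-TZVP gives this step an electronic barrier of 82.5 kcal/mol.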